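Look first at what sits on the reacting atoms in `C/[CH:5]=[CH:6]/[CH2:4][O:3]/[CH:2]=[CH:8]\c1ccc(C(F)(F)F)cc1>>C[C@@H:5]([CH:6]=[CH2:4])[C@@H:8](c1ccc(C(F)(F)F)cc1)[CH:2]=[O:3]`. C5 carries a methyl group, C8 carries an aryl ring with a trifluoromethyl group para to the link, and O3 bridges C2 and C4. As drawn, from left to right, this step is a Claisen-type [3,3]-sigmatropic rearrangement of an allyl vinyl or allyl aryl ether, sulfide or amine. Now read the bonds off the drawing. C8-C5 forms and O3-C4 breaks. C2-O3 rises to a double bond, while C4-C6 gains double-bond character. C8-C2 drops to a single bond, and C6-C5 drops to a single bond. At the saddle point the reacting atoms form a ring of six atoms, with a boat shape.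

What would you expect from the structures alone? The forecaster reasoned that a boat should cost more than a chair. It mistakenly thought that the methyl group on C5 and the aryl group on C8 would come into closer contact there, though with the drawn alkene geometries a boat sets them further apart than a chair does. The forecaster expected the electron-poor aryl ring to lower the barrier slightly. It reasoned that the ring would stabilise partial negative charge at its end of the array. The forecaster judged that the boat cost would outweigh this relief. The forecaster thought that trading a carbon-oxygen single bond and a carbon-carbon double bond for a carbon-carbon single bond and a carbon-oxygen double bond would be strongly downhill.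

So how high is the barrier? The setting, unless another is named: electronic energy, ωB97M-V/def2-TZVP//B3LYP-D3(BJ)/def2-SVP, the gas phase, with a barrier measured from the reactant at its lowest located minimum. The calculation arrives at a barrier that comes to 34.0 kcal/mol above the reactant at its lowest located minimum, in electronic energy at ωB97M-V/def2-TZVP//B3LYP-D3(BJ)/def2-SVP in the gas phase. The blind forecast of 34.0 kcal/mol for the barrier in electronic energy above the reactant at its lowest located minimum at ωB97M-V/def2-TZVP//B3LYP-D3(BJ)/def2-SVP in the gas phase turned out exactly right, which counts as a hit.

But which barrier do you mean? Walk through the kinds of energy. Zero-point energy is the vibrational energy a molecule keeps even in its lowest vibrational state. With that term in the count, you get a barrier that comes to 32.4 kcal/mol above the reactant at its lowest located minimum, in electronic energy with zero-point energy at ωB97M-V/def2-TZVP//B3LYP-D3(BJ)/def2-SVP in the gas phase. Enthalpy comes next, with a barrier that comes to 32.1 kcal/mol above the reactant at its lowest located minimum, in enthalpy at ωB97M-V/def2-TZVP//B3LYP-D3(BJ)/def2-SVP in the gas phase. What about free energy? The harmonic treatment brings a barrier that comes to 33.9 kcal/mol above the reactant at its lowest located minimum, in free energy (harmonic, 1 atm) at ωB97M-V/def2-TZVP//B3LYP-D3(BJ)/def2-SVP in the gas phase. Treat the low modes after Grimme, and you have a barrier that comes to 33.3 kcal/mol above the reactant at its lowest located minimum, in free energy (low modes after Grimme, 1 atm) at ωB97M-V/def2-TZVP//B3LYP-D3(BJ)/def2-SVP in the gas phase. And the standard state? Switch it, and you find a barrier that comes to 33.9 kcal/mol above the reactant at its lowest located minimum, in free energy (harmonic, 1 M) at ωB97M-V/def2-TZVP//B3LYP-D3(BJ)/def2-SVP in the gas phase, alongside a barrier that comes to 33.3 kcal/mol above the reactant at its lowest located minimum, in free energy (low modes after Grimme, 1 M) at ωB97M-V/def2-TZVP//B3LYP-D3(BJ)/def2-SVP in the gas phase.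

Where does the count start? The path itself begins at a minimum of its own, and from there you get a barrier that comes to 31.8 kcal/mol above the minimum at the reactant end of the path, in electronic energy at ωB97M-V/def2-TZVP//B3LYP-D3(BJ)/def2-SVP in the gas phase.

Where does the step lead? It leads to the aldehyde `C=C[C@H](C)[C@H](C=O)c1ccc(C(F)(F)F)cc1`. The step delivers a reaction energy of -13.6 kcal/mol between the reactant and the product, each at its lowest located minimum, in electronic energy at ωB97M-V/def2-TZVP//B3LYP-D3(BJ)/def2-SVP in the gas phase. The blind forecast of -20.0 kcal/mol for the reaction energy in electronic energy between the reactant and the product, each at its lowest located minimum at ωB97M-V/def2-TZVP//B3LYP-D3(BJ)/def2-SVP in the gas phase turned out 6.4 kcal/mol too low. The path shows a reaction energy of -15.1 kcal/mol between the minima at the two ends of the path, in electronic energy at ωB97M-V/def2-TZVP//B3LYP-D3(BJ)/def2-SVP in the gas phase. The same path gives a reaction energy of -12.2 kcal/mol between the minima at the two ends of the path, in electronic energy at B3LYP-D3(BJ)/def2-SVP in the gas phase.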